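Which bonds have to be made and broken in `F[C:8](=[CH2:6])[CH:9]=[O:3].C1C[CH:7]=[CH:5]O1>>F[C:8]1=[CH:9][O:3][C@@H:7]2CCO[C@@H:5]2[CH2:6]1`?

The step drawn here, read from left to right, is a hetero-Diels-Alder reaction of a heterodiene with an alkene.

What are the two molecules on the left? The heterodiene is `F[C:8](=[CH2:6])[CH:9]=[O:3]`, an aldehyde: C9 is double-bonded to O3 and singly bonded to C8, and C8 is double-bonded to the methylene end C6. The alkene is `C1C[CH:7]=[CH:5]O1`, a five-membered ring with one oxygen in it and with the double bond C5-C7 inside the ring.

What stands on the right? There is one molecule, `F[C:8]1=[CH:9][O:3][C@@H:7]2CCO[C@@H:5]2[CH2:6]1`, made of two rings that share the C5-C7 bond. The six-membered ring runs through C8, C9, O3, C7, C5 and C6, and the five-membered ring is the one the alkene brought.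

Which bonds are new, and which are gone? C6-C5 forms, and O3-C7 forms. C6-C8 drops to a single bond, as do C9-O3 and C5-C7. C8-C9 rises to a double bond.

What sits at the reacting atoms? C8 carries the fluorine, and C9 carries one hydrogen. C6 has two hydrogens. C5 carries the ring oxygen and one hydrogen, C7 a ring methylene group and one hydrogen, and both are drawn as stereocentres in the product.

A reaction energy is the difference between the separate, relaxed molecules of the two sides; the two levels differ in how the energy is computed, not in the structures: the geometries are those of B3LYP-D3(BJ)/def2-SVP; all energies are electronic energies in the gas phase.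

This step's reaction energy reads -23.3 kcal/mol at B3LYP/def2-SVP and -29.6 kcal/mol at B3LYP-D3(BJ)/def2-SVP, a shift of -6.3 kcal/mol.

For this class (174 counted steps), the same change of level shifts the reaction energy by -6.8 kcal/mol in the median, by -8.8 kcal/mol to -5.6 kcal/mol in eight of ten; this step, one of those counted, lies inside that span.

With a further step of this class in hand, the class's rule gives that step's reaction energy at B3LYP-D3(BJ)/def2-SVP as the one at B3LYP/def2-SVP less 6.8 kcal/mol, give or take 2.0 kcal/mol, that span's farthest reach from its median; the margin tells how well the one level can stand in for the other in this class, not how accurate either is.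

Applied to this step, the rule turns -23.3 kcal/mol into -30.1 kcal/mol (less 6.8 kcal/mol); at B3LYP-D3(BJ)/def2-SVP the calculation gives -29.6 kcal/mol; the two values lie 0.5 kcal/mol apart, inside the margin.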